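Start with the bonds, and read them off the labels in `C=C/[CH:5]=[N+:4](/C)[O-:3].CC/[CH:1]=[N:2]/C>>C=C[C@H:5]1[N:4](C)[O:3][C@@H:1](CC)[N:2]1C`. What has to be made? Two new bonds: C5-N2 closes on one side of the ring, and O3-C1 closes on the other. What has to go? As drawn, no bond breaks outright, but C5-N4 drops to a single bond, and N2-C1 drops to a single bond.

Now look at what surrounds those atoms. In one partner, N4 carries a methyl group and a formal positive charge, O3 carries a formal negative charge, and C5 carries a vinyl group. In the other partner, C1 carries an ethyl group and N2 a methyl group. Walk round the product and you pass C5, N4, O3, C1 and N2, then return to C5: a ring of five atoms, with both formal charges gone.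

As drawn, from left to right, this step is a 1,3-dipolar cycloaddition of a nitrone to an imine.

The saddle point in this case is the exo one. What do you want to ask about it? How high is the barrier? How far does that number move when you change the level of theory on the same structures? What does a surrounding continuum do to it? And where does the step end?

Let's settle the terms of the energies: what follows is electronic energy at ωB97M-V/def2-TZVP on geometries from B3LYP-D3(BJ)/def2-SVP in the gas phase, with each barrier counted from the separated molecules, wherever nothing else is named. How high is the barrier, then? The calculation finds a 15.6 kcal/mol barrier in electronic energy above the separated molecules at ωB97M-V/def2-TZVP//B3LYP-D3(BJ)/def2-SVP in the gas phase.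

Is that the only number you can quote for this saddle point? Level after level on the same structures (the saddle point and the minima on both sides, from B3LYP-D3(BJ)/def2-SVP), the barrier in electronic energy above the separated molecules in the gas phase reads 13.8 kcal/mol at B3LYP-D3(BJ)/def2-SVP, 17.4 kcal/mol at M06-2X/def2-TZVP, 16.4 kcal/mol at PBE0-D3(BJ)/def2-TZVP, 18.8 kcal/mol at ωB97X-D/def2-TZVP and 15.6 kcal/mol at ωB97M-V/def2-TZVP. Your reference is the level that supplied the geometries, with a 13.8 kcal/mol barrier in electronic energy above the separated molecules at B3LYP-D3(BJ)/def2-SVP in the gas phase. Measure each of the others against it. Going from B3LYP-D3(BJ)/def2-SVP to M06-2X/def2-TZVP//B3LYP-D3(BJ)/def2-SVP, in electronic energy in the gas phase, raises the barrier, counted from the separated molecules, by 3.6 kcal/mol. Next, going from B3LYP-D3(BJ)/def2-SVP to PBE0-D3(BJ)/def2-TZVP//B3LYP-D3(BJ)/def2-SVP, in electronic energy in the gas phase, raises the barrier, counted from the separated molecules, by 2.6 kcal/mol. And going from B3LYP-D3(BJ)/def2-SVP to ωB97X-D/def2-TZVP//B3LYP-D3(BJ)/def2-SVP, in electronic energy in the gas phase, raises the barrier, counted from the separated molecules, by 5.0 kcal/mol.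

What about a continuum around the molecules? At B3LYP-D3(BJ)/def2-SVP, in electronic energy, a conductor-like polarizable continuum model of toluene in place of the gas phase raises the barrier, counted from the separated molecules, by 1.6 kcal/mol, and at B3LYP-D3(BJ)/def2-SVP, in electronic energy, the SMD (solvation model based on density) continuum model of toluene in place of the gas phase raises the barrier, counted from the separated molecules, by 2.2 kcal/mol. Turn to the other solvent. At B3LYP-D3(BJ)/def2-SVP, in electronic energy, a conductor-like polarizable continuum model of acetonitrile in place of the gas phase raises the barrier, counted from the separated molecules, by 3.0 kcal/mol, and at B3LYP-D3(BJ)/def2-SVP, in electronic energy, the SMD (solvation model based on density) continuum model of acetonitrile in place of the gas phase raises the barrier, counted from the separated molecules, by 2.8 kcal/mol.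

Where does the step lead? The path has a reaction energy of -7.2 kcal/mol in electronic energy between the minima at the two ends of the path at B3LYP-D3(BJ)/def2-SVP in the gas phase. It also has a reaction energy of -14.8 kcal/mol in electronic energy between the minima at the two ends of the path at ωB97M-V/def2-TZVP//B3LYP-D3(BJ)/def2-SVP in the gas phase.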